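Which groups sit on the reacting atoms of `COC(=O)CC1(C)C[C:1](=[O+:6][O-:5])C1>>COC(=O)CC1(C)C[C:1]2(C1)[O:6][O:5]2`? C1 is a carbon of a four-membered ring, and its two ring neighbours are methylene groups. C1 carries O6 by a double bond; O6 has a formal plus charge and carries O5, which has a formal minus charge.

As drawn, from left to right, this step is a closure of a carbonyl oxide to a dioxirane.

What stands further round the ring? The fourth ring carbon is joined to both methylene groups and is quaternary. It bears a methyl group and a methylene group, and that second methylene group carries a methyl ester.

Which bonds change? C1-O5 forms, joining the carbon to the terminal oxygen. C1-O6 drops to a single bond.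

What is new in the product? A three-membered ring of C1, O5 and O6 now stands on the four-membered ring, and the two rings share C1 as a spiro centre. C1 bears two oxygens by single bonds, and O5 and O6 carry no formal charge.

Geometries from B3LYP-D3(BJ)/def2-SVP; on them electronic energies in the gas phase, barriers from the reactant at its lowest located minimum. The barrier of this step: 20.5 kcal/mol at B3LYP/def2-SVP; 20.9 kcal/mol at B3LYP-D3(BJ)/def2-SVP; the move, +0.4 kcal/mol. In its class the 32 steps computed alike have a median move of 0.0 kcal/mol; the middle eight tenths reach from -0.9 kcal/mol to +0.3 kcal/mol: this step lies over the upper end of that span. At 0.0 kcal/mol the class's median move adds little, so the allowance matters most; the barrier at B3LYP-D3(BJ)/def2-SVP of a next step computed alike is estimated by its barrier at B3LYP/def2-SVP with the class's median added, give or take 0.9 kcal/mol: of the steps counted, eight of ten or more bear that out. Before anything is added, this step's two barriers stand 0.4 kcal/mol apart; the class's median added gives a sum of 20.5 kcal/mol, 0.4 kcal/mol away: within the allowance; the allowance is the greater distance from the median to an end of the span, so a step past the end nearer the median may still lie within it. None of the 32 steps counted is this step.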